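In the reactant `C=[C:8](C)[CH:7](C)[NH:2][CH:6]=[O:4]`, C7 is a carbon bearing a methyl group, one hydrogen, the amide nitrogen N2 and the alkenyl carbon C8. C8 in turn carries a methyl group and a terminal methylene group. N2 holds one hydrogen and the formyl carbon C6, which is doubly bonded to O4. The product `C=[C:8](C)[O:4]/[CH:6]=[NH+:2]\[CH-:7]C` keeps the methylene group and the methyl group on C8, but C8 is now attached to O4, and C7 is drawn with a negative formal charge next to a positively charged N2.

Read from the two drawings, the isopropenyl group moves from carbon to oxygen. C7-C8 breaks and C8-O4 forms. C6-O4 drops to a single bond, while C6 becomes doubly bonded to N2 in the drawing of the product. The chain C7, N2, C6, O4 links the atom that C8 leaves to the atom that it reaches. A neutral, closed-shell amide is thus turned into a species with separated formal charges.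

How high is the barrier of such a step, how does the product lie against the reactant, and how does each of these numbers depend on the level chosen? A convention is needed at this point: energies are given in electronic energy at B3LYP-D3(BJ)/def2-SVP in the gas phase, unless something else is named, and a barrier is counted from the minimum at the reactant end of the path. The saddle point and both minima were optimised at that level, and every other level named below is a single point on those structures.

For the step at the geometry's own level, the calculation finds a barrier in electronic energy above the minimum at the reactant end of the path at B3LYP-D3(BJ)/def2-SVP in the gas phase that comes to 82.7 kcal/mol. The product end of the path corresponds to a reaction energy in electronic energy between the minima at the two ends of the path at B3LYP-D3(BJ)/def2-SVP in the gas phase that comes to 60.7 kcal/mol.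

What does the dispersion term contribute? With it left out, the same structures yield a barrier in electronic energy above the minimum at the reactant end of the path at B3LYP/def2-SVP//B3LYP-D3(BJ)/def2-SVP in the gas phase that comes to 83.5 kcal/mol, along with a reaction energy in electronic energy between the minima at the two ends of the path at B3LYP/def2-SVP//B3LYP-D3(BJ)/def2-SVP in the gas phase that comes to 59.4 kcal/mol. Stated as a shift, at B3LYP-D3(BJ)/def2-SVP, in electronic energy, the D3(BJ) dispersion term moves the barrier, counted from the minimum at the reactant end of the path, by 0.7 kcal/mol, which counts as about the same.

The two remaining levels use another basis set. The first of them assigns the step a barrier in electronic energy above the minimum at the reactant end of the path at M06-2X/def2-TZVP//B3LYP-D3(BJ)/def2-SVP in the gas phase that comes to 85.6 kcal/mol, and a reaction energy in electronic energy between the minima at the two ends of the path at M06-2X/def2-TZVP//B3LYP-D3(BJ)/def2-SVP in the gas phase that comes to 63.7 kcal/mol. As for the difference, set against B3LYP-D3(BJ)/def2-SVP, M06-2X/def2-TZVP//B3LYP-D3(BJ)/def2-SVP raises the barrier, counted from the minimum at the reactant end of the path, by 2.8 kcal/mol, both in electronic energy in the gas phase.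

The other level of this pair returns a barrier in electronic energy above the minimum at the reactant end of the path at ωB97M-V/def2-TZVP//B3LYP-D3(BJ)/def2-SVP in the gas phase that comes to 87.9 kcal/mol. Its value for the two minima is a reaction energy in electronic energy between the minima at the two ends of the path at ωB97M-V/def2-TZVP//B3LYP-D3(BJ)/def2-SVP in the gas phase that comes to 67.3 kcal/mol. For this one saddle point, set against B3LYP-D3(BJ)/def2-SVP, ωB97M-V/def2-TZVP//B3LYP-D3(BJ)/def2-SVP raises the barrier, counted from the minimum at the reactant end of the path, by 5.1 kcal/mol, both in electronic energy in the gas phase.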